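`CC[c:1]1[n:8][n:6][cH:5][n:11][n:7]1.CO[C:3]#[CH:2]>>CC[C@:1]12[N:8]=[N:6][C@H:5]([N:11]=[N:7]1)[C:3](OC)=[CH:2]2`

`Br[c:1]1[n:8][n:6][cH:5][n:11][n:7]1.CO[C:3]#[CH:2]>>CO[C:3]1=[CH:2][C@:1]2(Br)[N:8]=[N:6][C@H:5]1[N:11]=[N:7]2`

One class holds both reactions shown: taken from left to right as drawn, either one is a Diels-Alder reaction of an azine with an alkyne.

The single change between the two reactions is the group on C1: an ethyl group in the ethyl member, a bromine atom in the bromo member. On the left-hand side of each reaction stand two molecules. One is a six-membered azine ring with the ring atoms C1, N8, N6, C5, N11 and N7, four of them nitrogen, and a hydrogen on C5. The other is an alkyne with a methoxy group on C3 and a hydrogen on C2. On the right-hand side of each stands one bicyclic molecule, in which three two-atom bridges join C1 and C5: N8-N6, N7-N11 and C2-C3. Two bonds form, C1-C2 and C5-C3. No connection between labelled atoms is gone, but C1-N7, C1-N8, N11-C5 and N6-C5 each drop to a single bond, N7-N11 and N8-N6 each rise to a double bond, and C2-C3, a triple bond on the left, is a double bond on the right. The changed group stands directly on C1, an atom whose bonds change, on both sides: on a carbon of the azine ring on the left, and on a bridgehead carbon on the right, where C1 carries the new bond C1-C2.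

For both members the reaction energy is taken between the separate, relaxed molecules of the two sides, right-hand side less left-hand side; which member has the lower, that is the more negative, reaction energy is said only for differences above 1.0 kcal/mol; structures are not part of the comparison: reactants and products are those of B3LYP-D3(BJ)/def2-SVP, and so are the harmonic frequencies; what is compared throughout is the reaction energy at B3LYP-D3(BJ)/def2-SVP in the gas phase; free energy is meant at 298.15 K, with each molecule as an ideal gas at 1 atm; a product that is one molecule has less free motion than the two reactants had, and only the free energy counts that loss of entropy.

For the reaction energy in electronic energy the calculation returns -48.3 kcal/mol for the ethyl member and -48.3 kcal/mol for the bromo member; the two are the same to the tenth: too close to call.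

In free energy, -29.6 kcal/mol is computed as the reaction energy of the ethyl member, -31.2 kcal/mol as that of the bromo member, so that the bromo member lies 1.6 kcal/mol lower.

Subtracting the ethyl member's reaction energy from the bromo member's gives the energy of a formal exchange: the bromo member's reaction forwards, the ethyl member's backwards.

The shifts from electronic energy to free energy are +18.7 kcal/mol (the ethyl member) and +17.1 kcal/mol (the bromo member); the difference was 0.0 kcal/mol and becomes -1.6 kcal/mol: a change of 1.6 kcal/mol.

For 100 counted pairs from 84 reactions of the class, signs aside, the median is 16.9 kcal/mol for a reaction energy's shift and 1.0 kcal/mol for a difference's change, and 1.6 kcal/mol bounds the change in eight pairs out of ten; of 82 pairs with a lower member in electronic energy, that member is still the lower in free energy in 77, the other one in none, and the call is too close in 5; the pairs counted for the class include this pair.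

Looking ahead to the next pair of this class, the difference in electronic energy is kept as the estimate in free energy, with 1.6 kcal/mol either way covering eight cases out of ten; in 77 of the 82 ranked pairs the lower member stays the same; for a single reaction energy the median shift is 16.9 kcal/mol: at least twice a difference's 1.0 kcal/mol; the counts compare one setting with the other and give no verdict on the harmonic treatment.

This pair: a change of 1.6 kcal/mol in the difference, within the 1.6 kcal/mol that covers eight pairs in ten; no ranking can be given in electronic energy; in free energy the bromo member is the lower.

How often such an estimate holds was counted on some computed cases of the class; for further cases it may hold less often.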